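In `Cc1cc[n:1]([CH3:5])[n:9]1>>Cc1cc[n:1][n:9]1[CH3:5]`, C5-N9 forms and C5-N1 breaks. The bonds that change in this step: a carbon-nitrogen bond forms and a carbon-nitrogen bond breaks; the members of its class, steps that start from one molecule, drawn from two public data sets and recomputed here, share this pattern. Membership goes by the changing bonds and by which of them share an atom, not by what else the molecule bears; the largest member has 9 non-hydrogen atoms.

What is the starting molecule? It is a dimethylpyrazole: a five-membered ring of three carbons and two nitrogens, N1 and N9, which are bonded to each other. The ring is drawn aromatic, and no atom carries a formal charge. One methyl group, with its carbon labelled C5, stands on N1. The other methyl group stands on the ring carbon bonded to N9. The two remaining ring carbons each bear a hydrogen.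

What sits at the three reacting atoms? C5 bears three hydrogens, and N1 is its one neighbour among the heavier atoms. N1 has three neighbours: C5, N9 and a ring carbon bearing hydrogen. N9 has two neighbours, N1 and the ring carbon with the second methyl group, and it bears no substituent of its own.

What is new in the product? C5-N9 is the new bond, and C5-N1 is lost. N9 now bears the methyl group C5, next to the ring carbon with the second methyl group, while N1 bears no substituent. The product is an isomer of the starting molecule.

One level throughout, B3LYP-D3(BJ)/def2-SVP, geometries and harmonic frequencies included; 298.15 K, an ideal gas at 1 atm; in this class one molecule passes through the saddle point; each barrier is taken from the minimum at the reactant end of the path. From electronic to Gibbs free energy a barrier adds three changes: zero-point energy, thermal enthalpy, and entropy times minus the temperature. This step's barrier: 71.8 kcal/mol in electronic energy, 70.4 kcal/mol in free energy; the correction is -1.4 kcal/mol. 49 steps of the class are counted: their median correction is -1.8 kcal/mol, and four of five run from -3.2 kcal/mol to -1.0 kcal/mol; this step's correction lies inside that range. An estimate for a further step of the class: its electronic barrier with 1.8 kcal/mol taken off, give or take 1.4 kcal/mol; at least four counted steps in five bear that out. Tried on this step: 71.8 kcal/mol with 1.8 kcal/mol taken off comes to 70.0 kcal/mol; the calculation gives 70.4 kcal/mol: 0.4 kcal/mol off, inside the margin.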